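`[CH:9]#[N+:8][CH2-:5].FC(F)(F)[N:1]=[CH2:2]`

Both reactions start from the same molecule, `[CH:9]#[N+:8][CH2-:5]`, and both link its C9 to C2 and its C5 to N1 across a carbon-nitrogen double bond. For the trifluoromethyl member the reaction as drawn is `[CH:9]#[N+:8][CH2-:5].FC(F)(F)[N:1]=[CH2:2]>>FC(F)(F)[N:1]1[CH2:5][N:8]=[CH:9][CH2:2]1`. The cyanomethyl member takes `N#CC[N:1]=[CH2:2]` as its second molecule and ends at `N#CC[N:1]1[CH2:2][CH:9]=[N:8][CH2:5]1`, with the same labels on the reacting atoms. In each, C9-C2 forms and C5-N1 forms. Each product holds a five-membered ring. Only the group on N1 differs: trifluoromethyl in one reaction, cyanomethyl in the other. That group stands directly on an atom that gains a bond; C2, the neighbour of N1, gains the other new bond. What does the exchange do to the barrier? Does its mark show at the bond on N1, at the bond on C2, or at both?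

Energies come next: what follows is electronic energy at ωB97M-V/def2-TZVP on geometries from B3LYP-D3(BJ)/def2-SVP in the gas phase wherever nothing else is named, with each barrier counted from the separated molecules. In the calculation, going from the trifluoromethyl member to the cyanomethyl member raises the barrier in electronic energy above the separated molecules at ωB97M-V/def2-TZVP//B3LYP-D3(BJ)/def2-SVP in the gas phase by 6.4 kcal/mol, from -3.4 kcal/mol to 3.0 kcal/mol.

Now the transition state of each member, one new bond at a time. For the changes in bonding, the bond orders are of Wiberg's kind, in the IAO basis, at B3LYP-D3(BJ)/def2-SVP. The group stands on N1. The next bond to ask about is C5-N1. How long is it in each member? C5-N1 at the transition state of the cyanomethyl member, 2.51 Å, is shorter than that bond at the transition state of the trifluoromethyl member, 2.69 Å. How far has it come? On this bond, the share of its change in bond order that C5-N1 has made at the transition state of the trifluoromethyl member, 11%, is smaller than that at the transition state of the cyanomethyl member, 20%. The other new bond is C9-C2. At that bond, C9-C2 at the transition state of the trifluoromethyl member, 2.22 Å, and that bond at the transition state of the cyanomethyl member, 2.20 Å, are about the same. For its bond order, the share of its change in bond order that C9-C2 has made at the transition state of the cyanomethyl member, 32%, is larger than that at the transition state of the trifluoromethyl member, 26%. Where do both transition states stand on the path? The transition state is early in both members. And where does the step end? As computed, the reaction energy in electronic energy between the separate, relaxed molecules of the two sides at ωB97M-V/def2-TZVP//B3LYP-D3(BJ)/def2-SVP in the gas phase for the cyanomethyl member, -68.6 kcal/mol, is higher than that for the trifluoromethyl member, -73.3 kcal/mol.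

Does the barrier go along with the C5-N1 distance at the transition state in this pair? In this pair the lower barrier in electronic energy above the separated molecules at ωB97M-V/def2-TZVP//B3LYP-D3(BJ)/def2-SVP in the gas phase goes with the longer C5-N1 distance at the transition state.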